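`CS[C:4](=[S:9])[O:3][CH2:2][CH2:7]C1CCC1`

Start with the groups. C2 is a methylene carbon with O3 on one side and C7 on the other. C7 bears the cyclobutyl ring, one further hydrogen and H7, the hydrogen that changes partners. O3 is the alkyl-side oxygen of a xanthate ester, and it links C2 to C4. C4 carries S9 as a thiocarbonyl sulfur and also a methylthio group. Along the chain as drawn, S9 reaches C7 through C4, O3 and C2. The whole step: `CS[C:4](=[S:9])[O:3][CH2:2][CH2:7]C1CCC1>>CS[C:4]([SH:9])=[O:3].C1CC([CH:7]=[CH2:2])C1`. The step drawn here, read from left to right, is a Chugaev elimination.

One molecule goes in, the methyl xanthate of a primary alcohol with a cyclobutyl ring at the end of its two-carbon chain, and two molecules come out. H7-C7 breaks and H7-S9 forms, which places the hydrogen on the sulfur. C2-O3 breaks, and this is the cut that splits the molecule in two. C7-C2 rises to a double bond. O3-C4 rises to a double bond, and C4-S9 drops to a single bond. At the saddle point the six reacting atoms C4, S9, H7, C7, C2 and O3 form a ring.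

New in the products: one is vinylcyclobutane, with C2 now a terminal methylene and C7 bearing one hydrogen and the ring. In the other, C4 bears O3 as a carbonyl oxygen, S9 as a thiol sulfur holding the former H7, and the methylthio group it had from the start. The four-membered ring and the methyl group appear in none of the bond changes.

On geometries from B3LYP-D3(BJ)/def2-SVP throughout: electronic energies in the gas phase, with barriers from the reactant at its lowest located minimum. This step's barrier reads 41.1 kcal/mol at B3LYP/def2-SVP and 38.8 kcal/mol at B3LYP-D3(BJ)/def2-SVP, a move by -2.3 kcal/mol. The 94 steps of its class computed alike show -0.5 kcal/mol in the median for that change, eight of ten between -1.6 kcal/mol and +0.8 kcal/mol: this step lies under the lower end of that span. A small median move, -0.5 kcal/mol: what counts on a next step of this class computed alike is the allowance, 1.3 kcal/mol around the barrier at B3LYP/def2-SVP with the median added: it held in eight of ten or more of these steps. On this step itself 41.1 kcal/mol with the median added gives 40.6 kcal/mol, 1.8 kcal/mol from the 38.8 kcal/mol at B3LYP-D3(BJ)/def2-SVP: outside that allowance; without the median added the miss is 2.3 kcal/mol; this step is itself among the 94 steps counted.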